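What barrier does the step `[CH:4]#[N+:3][S-:1].COC(=O)[C:5](C1CC1)=[O:2]>>COC(=O)[C@:5]1(C2CC2)[CH:4]=[N:3][S:1][O:2]1` have at each level of theory applied to it, and how far do those barriers differ from level to level?

C5 is a carbonyl carbon: it carries the methyl ester group on one side and a cyclopropyl ring on the other, and its double bond goes to O2. C4, the other carbon that reacts, carries a single hydrogen and is drawn with a triple bond to N3. N3 bears a formal positive charge, and its other neighbour, S1, bears a formal negative charge. Two bonds must form, C4-C5 and S1-O2, and these close a five-membered ring of C5, C4, N3, S1 and O2. C5-O2 drops to a single bond. C4-N3 is drawn triple on the left and double on the right. The product as drawn has no formal charges. As drawn, from left to right, this step is a 1,3-dipolar cycloaddition of a nitrile sulfide to a carbonyl group. This way round is one of two ways in which these two partners could add; calculation alone does not settle which way such partners take in an experiment.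

The saddle point and the minima on both sides were optimised at B3LYP-D3(BJ)/def2-SVP, in the gas phase, and every other level here is a single point on those geometries. How high is the saddle point at the geometry's own level? What do the other levels give on the same structures? By how much does each differ from the geometry's own level?

Unless something else is named, barriers are counted from the separated molecules and given in electronic energy, in the gas phase, at B3LYP-D3(BJ)/def2-SVP. The optimised structures yield an 11.2 kcal/mol barrier at B3LYP-D3(BJ)/def2-SVP in the gas phase, in electronic energy, above the separated molecules. The next level by name strips the dispersion term from the same functional and basis set. Its single point comes to an 18.5 kcal/mol barrier at B3LYP/def2-SVP//B3LYP-D3(BJ)/def2-SVP in the gas phase, in electronic energy, above the separated molecules. Another functional on the same basis set follows, and the calculation arrives at a 9.4 kcal/mol barrier at PBE0-D3(BJ)/def2-SVP//B3LYP-D3(BJ)/def2-SVP in the gas phase, in electronic energy, above the separated molecules. The last single point changes both functional and basis set. For this one the same structures yield a 15.2 kcal/mol barrier at ωB97M-V/def2-TZVP//B3LYP-D3(BJ)/def2-SVP in the gas phase, in electronic energy, above the separated molecules.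

What does each level give for the product against the reactants? The optimised structures yield a -14.4 kcal/mol reaction energy at B3LYP-D3(BJ)/def2-SVP in the gas phase, in electronic energy, between the separate, relaxed molecules of the two sides. The single point with the dispersion term stripped comes to a -7.1 kcal/mol reaction energy at B3LYP/def2-SVP//B3LYP-D3(BJ)/def2-SVP in the gas phase, in electronic energy, between the separate, relaxed molecules of the two sides. The other functional on that basis set arrives at a -21.6 kcal/mol reaction energy at PBE0-D3(BJ)/def2-SVP//B3LYP-D3(BJ)/def2-SVP in the gas phase, in electronic energy, between the separate, relaxed molecules of the two sides. The last single point yields a -25.3 kcal/mol reaction energy at ωB97M-V/def2-TZVP//B3LYP-D3(BJ)/def2-SVP in the gas phase, in electronic energy, between the separate, relaxed molecules of the two sides.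

Now the differences in the barrier from the geometry's own level, in the same order of levels. For the dispersion term, at B3LYP-D3(BJ)/def2-SVP, in electronic energy, the D3(BJ) dispersion term lowers the barrier, counted from the separated molecules, by 7.3 kcal/mol. For the other functional on the same basis set, going from B3LYP-D3(BJ)/def2-SVP to PBE0-D3(BJ)/def2-SVP//B3LYP-D3(BJ)/def2-SVP, in electronic energy in the gas phase, lowers the barrier, counted from the separated molecules, by 1.8 kcal/mol. For the last single point, going from B3LYP-D3(BJ)/def2-SVP to ωB97M-V/def2-TZVP//B3LYP-D3(BJ)/def2-SVP, in electronic energy in the gas phase, raises the barrier, counted from the separated molecules, by 4.0 kcal/mol.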